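Notes to self, starting from the drawing: `O=C(c1ccc([C:4]#[N+:5][S-:2])cc1)C(F)(F)F.Br[C:6]#[CH:7]>>O=C(c1ccc(-[c:4]2[n:5][s:2][c:6](Br)[cH:7]2)cc1)C(F)(F)F`. C4 carries a benzene ring with a trifluoroacetyl group para to it, and C4 is joined through N5 to S2. S2 bears the formal negative charge and N5 the formal positive one. On the alkyne, C6 carries the bromine and C7 the hydrogen.

As drawn, from left to right, this step is a 1,3-dipolar cycloaddition of a nitrile sulfide to an alkyne.

C4-C7 and S2-C6 are the new bonds. The product `O=C(c1ccc(-c2cc(Br)sn2)cc1)C(F)(F)F` has a five-membered ring.

The forecaster reasoned that the dipole was a high-energy species with a weak nitrogen-sulfur linkage. It thought that the large, soft sulfur end would add readily to the alkyne. The forecaster argued that the trifluoroacetyl group would lower the frontier orbital energies of the dipole. The bromine should make the alkyne somewhat electron-poor. A low barrier should follow from all that. For the reaction energy, the forecaster reasoned that two new sigma bonds would replace one alkyne pi bond and the weak formal triple bond of the dipole. It expected the product ring to gain aromatic stabilisation. It expected the charge separation of the dipole to be relieved. The reaction energy should be strongly negative.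

For the energies, what follows is electronic energy at ωB97M-V/def2-TZVP on geometries from B3LYP-D3(BJ)/def2-SVP in the gas phase wherever nothing else is named, with each barrier counted from the separated molecules. The calculation gives a barrier of 11.8 kcal/mol in electronic energy above the separated molecules at ωB97M-V/def2-TZVP//B3LYP-D3(BJ)/def2-SVP in the gas phase. The blind forecast of 13.0 kcal/mol for the barrier in electronic energy above the separated molecules at ωB97M-V/def2-TZVP//B3LYP-D3(BJ)/def2-SVP in the gas phase lies 1.2 kcal/mol over the calculated value and counts as a hit.

The other zero is the complex of the two partners, with a barrier of 16.3 kcal/mol in electronic energy above the complex of the two partners at ωB97M-V/def2-TZVP//B3LYP-D3(BJ)/def2-SVP in the gas phase. Counted from the complex of the two partners the barrier in electronic energy at B3LYP-D3(BJ)/def2-SVP in the gas phase is 6.5 kcal/mol higher than counted from the separated molecules. One caution: in a basis of this size each partner borrows the other's basis functions once the two are close, which lowers the complex and the transition state by a few kcal/mol against the separated molecules (basis-set superposition).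

Next, the level of theory: keeping the structures of the saddle point and of the minima on both sides as B3LYP-D3(BJ)/def2-SVP gave them, the barrier in electronic energy above the separated molecules in the gas phase is 8.1 kcal/mol at B3LYP-D3(BJ)/def2-SVP, 10.0 kcal/mol at B3LYP-D3(BJ)/def2-TZVP, 11.9 kcal/mol at ωB97X-D/def2-SVP and 11.8 kcal/mol at ωB97M-V/def2-TZVP. Changing the basis set alone, going from B3LYP-D3(BJ)/def2-SVP to B3LYP-D3(BJ)/def2-TZVP//B3LYP-D3(BJ)/def2-SVP, in electronic energy in the gas phase, raises the barrier, counted from the separated molecules, by 1.9 kcal/mol. Changing the functional, going from B3LYP-D3(BJ)/def2-SVP to ωB97X-D/def2-SVP//B3LYP-D3(BJ)/def2-SVP, in electronic energy in the gas phase, raises the barrier, counted from the separated molecules, by 3.8 kcal/mol.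

For the continuum media, going from the gas phase to a conductor-like polarizable continuum model of acetonitrile at B3LYP-D3(BJ)/def2-SVP, in electronic energy, raises the barrier, counted from the separated molecules, by 1.9 kcal/mol. With the second model of that solvent, going from the gas phase to the SMD (solvation model based on density) continuum model of acetonitrile at B3LYP-D3(BJ)/def2-SVP, in electronic energy, raises the barrier, counted from the separated molecules, by 1.5 kcal/mol. Changing the solvent, going from the gas phase to the SMD (solvation model based on density) continuum model of toluene at B3LYP-D3(BJ)/def2-SVP, in electronic energy, raises the barrier, counted from the separated molecules, by 1.3 kcal/mol.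

Now where the step leads. The path ends with a reaction energy in electronic energy between the minima at the two ends of the path at ωB97M-V/def2-TZVP//B3LYP-D3(BJ)/def2-SVP in the gas phase that comes to -88.0 kcal/mol. The same two ends show a reaction energy in electronic energy between the minima at the two ends of the path at B3LYP-D3(BJ)/def2-SVP in the gas phase that comes to -78.7 kcal/mol. The relaxed molecules show a reaction energy in electronic energy between the separate, relaxed molecules of the two sides at ωB97M-V/def2-TZVP//B3LYP-D3(BJ)/def2-SVP in the gas phase that comes to -92.5 kcal/mol. The blind forecast of -70.0 kcal/mol for the reaction energy in electronic energy between the separate, relaxed molecules of the two sides at ωB97M-V/def2-TZVP//B3LYP-D3(BJ)/def2-SVP in the gas phase lies 22.5 kcal/mol over the calculated value.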